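In `N#CC[N:8]=[N+:5]=[N-:2].COC[C:4](C)=[CH2:1]>>COC[C@:4]1(C)[N:2]=[N:5][N:8](CC#N)[CH2:1]1` two bonds have to be made, N8-C1 and N2-C4. Nothing has to break outright: C1-C4 drops to a single bond, and N8-N5 drops to a single bond. N5-N2 is drawn as a double bond on both sides of the arrow.

Which atoms carry these bonds? The azide `N#CC[N:8]=[N+:5]=[N-:2]` is a chain of three nitrogens. N8 bears the cyanomethyl group, N5 stands in the middle with the formal plus charge, and N2 is the end of the chain with the formal minus charge. In the alkene `[CH2:1]=[C:4](C)COC`, C1 is the methylene end, and C4 bears a methyl group and a methoxymethyl group.

Which end goes to which? N8, the nitrogen with the cyanomethyl group, joins the methylene end C1. The terminal nitrogen N2 joins C4, the carbon with the two groups.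

What stands at the end? The product `COC[C@@:4]1(C)[CH2:1][N:8](CC#N)[N:5]=[N:2]1` holds a ring of five atoms, read round as C4, N2, N5, N8 and C1. C1 is now a methylene between N8 and C4. C4 is a stereocentre with four different neighbours: N2, C1, the methyl group and the methoxymethyl group. The formal charges of the azide are gone, and two molecules have become one with no atom lost. No hydrogen moves, and the cyano group and the ether oxygen keep their bonds.

How many saddle points lie on the way? This is one step, and N8-C1 and N2-C4 form in the same step. At its saddle point the reacting atoms N8, N5, N2, C4 and C1 form a ring of five atoms.

How high is the pass over that saddle point?

Each number in a solvent rests on single points at the gas-phase geometries, in electronic energy at B3LYP-D3(BJ)/def2-SVP, and is set against the gas phase; the barrier is counted from the complex of the two partners; up to 0.5 kcal/mol counts as about the same. For this step the calculation finds a barrier of 18.2 kcal/mol in the gas phase.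

Acetonitrile raises the barrier by 0.5 kcal/mol in the conductor-like model and lowers it by 0.2 kcal/mol in SMD: both count as about the same as in the gas phase. Toluene raises the barrier by 0.4 kcal/mol in the conductor-like model and lowers it by 0.5 kcal/mol in SMD: both count as about the same as in the gas phase. In the conductor-like model the barrier comes out about the same in acetonitrile and in toluene: 0.1 kcal/mol apart.

Charges are IAO charges. The labelled atoms are the azide nitrogens N8, N5 and N2 and the alkene carbons C1 and C4: at them N8-C1 and N2-C4 form, and N8-N5 and C1-C4 drop to a single bond. At the transition state the labelled atoms bear 0.29 e less charge, signs aside, than at the reactant end of the path. Of every 100 steps computed alike whose labelled atoms bear over 0.10 e less charge, signs aside, at the transition state, acetonitrile in the conductor-like model lowers the barrier in 31, leaves it about the same in 37 and raises it in 32: this step is one of the 37 with about the same barrier; in SMD acetonitrile leaves this step's barrier about the same.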